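`C[C:5](C)=[N+:3](c1c(F)c(F)c(F)c(F)c1F)[BH3-:7]>>C[CH:5](C)[N:3](c1c(F)c(F)c(F)c(F)c1F)[BH2:7]`

`C[C:5](C)=[N+:3](C1CC1)[BH3-:7]>>C[CH:5](C)[N:3](C1CC1)[BH2:7]`

Taken from left to right as drawn, each of the two reactions is a hydride shift from boron to carbon in the Lewis adduct of a borane and an imine.

The two reactions differ at one position, the group on N3: the pentafluorophenyl member carries a pentafluorophenyl ring there, the cyclopropyl member a cyclopropyl ring. The pentafluorophenyl ring is a six-membered carbon ring with five fluorine atoms, and the cyclopropyl ring is a three-membered carbon ring.

On the left-hand side of each reaction stands the adduct. C5 is double-bonded to N3, H7 is bonded to B7, N3 bears a formal positive charge and B7 a formal negative charge. On the right-hand side stands an uncharged molecule in which the former H7 is bonded to C5, and neither N3 nor B7 bears a formal charge.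

The change in bonds is the same in both members. The right-hand side has the bond H7-C5, which the left-hand side lacks. The bond B7-H7 is lost. C5-N3 drops to a single bond.

The changed group is bonded to N3 through one of its ring carbons, on the left-hand side and on the right-hand side of each reaction. N3 is an atom whose bonds change, so the group sits directly on such an atom, and it stands next to C5 and B7, the two other atoms bonded to N3.

The structures of reactants and products were optimised once, at B3LYP-D3(BJ)/def2-SVP, and both levels use them; lower means more negative or less positive, and a lower member is named only where the two differ by more than 1.0 kcal/mol; gas phase and electronic energy are common to the four reaction energies; one definition serves both members: right-hand side less left-hand side, taken between the reactant and the product, each at its lowest located minimum.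

At M06-2X/def2-TZVP, -28.5 kcal/mol is computed as the reaction energy of the pentafluorophenyl member, -24.9 kcal/mol as that of the cyclopropyl member, so that the pentafluorophenyl member lies 3.6 kcal/mol lower.

For the reaction energy at ωB97M-V/def2-TZVP the calculation returns -27.0 kcal/mol for the pentafluorophenyl member and -24.0 kcal/mol for the cyclopropyl member; the two differ by 3.0 kcal/mol, with the pentafluorophenyl member the lower.

The difference, the cyclopropyl member's reaction energy less the pentafluorophenyl member's, is itself a reaction energy: that of a formal exchange, the cyclopropyl member's reaction run forwards and the pentafluorophenyl member's run backwards.

On going from M06-2X/def2-TZVP to ωB97M-V/def2-TZVP the reaction energy of the pentafluorophenyl member shifts by +1.5 kcal/mol, the one of the cyclopropyl member by +0.9 kcal/mol; the difference between the two changes by 0.6 kcal/mol, from +3.6 kcal/mol to +3.0 kcal/mol.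

In this class, where 130 pairs of 95 reactions are counted, the median shift of a reaction energy is 0.6 kcal/mol in size, the median change of a difference 0.2 kcal/mol; eight in ten differences change by 0.4 kcal/mol or less; of 90 pairs with a lower member at M06-2X/def2-TZVP, that member is still the lower at ωB97M-V/def2-TZVP in 83, the other one in none, and the call is too close in 7; this pair is one of the pairs counted for the class.

In the case of one more pair from this class, the difference at M06-2X/def2-TZVP serves as the estimate at ωB97M-V/def2-TZVP, to within 0.4 kcal/mol eight times out of ten; in 83 of the 90 ranked pairs the lower member stays the same; for a single reaction energy the median shift is 0.6 kcal/mol: at least twice a difference's 0.2 kcal/mol; whether either level is right in itself, these counts do not say.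

The rule, applied to this pair, misses by 0.6 kcal/mol, outside the 0.4 kcal/mol allowed; the ranking is the same both times: the pentafluorophenyl member lies lower at M06-2X/def2-TZVP and at ωB97M-V/def2-TZVP.

How often such an estimate holds was counted on some computed cases of the class; for further cases it may hold less often.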